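`CO[c:7]1[cH:3][cH:5]o[cH:6]1.c1csc([CH:1]=[O:9])c1>>CO[C:7]1=[CH:3][C@H:5]2O[C@@H:6]1[C@@H:1](c1cccs1)[O:9]2`

`Br[c:7]1[cH:3][cH:5]o[cH:6]1.c1csc([CH:1]=[O:9])c1>>Br[C:7]1=[CH:3][C@@H:5]2O[C@H:6]1[C@H:1](c1cccs1)[O:9]2`

The two reactions drawn here belong to one class: read from left to right, each is a hetero-Diels-Alder reaction of a diene with a heterodienophile.

Same in both, the methoxy member and the bromo member: the aldehyde, the furan core, and the way the two are joined. The aldehyde is a thiophene ring carrying a formyl group, with C1 as its carbon and O9 as its oxygen. The furan is the diene, running C5, C3, C7, C6, with the ring oxygen linking C5 and C6. Two bonds form: C6-C1 and C5-O9. No bond breaks outright. C1-O9 drops to a single bond, C6-C7 and C3-C5 drop to single bonds, and C7-C3 rises to a double bond. The one change: the methoxy member has a methoxy group on C7, the bromo member a bromine atom there. C7 is an inner diene carbon. It forms no new bond, and it sits directly next to C6, the carbon that bonds to C1. C5 is two bonds away from C7, through C3. Products: each is a bridged bicycle. A new six-membered ring runs C5, C3, C7, C6, C1, O9, and the old ring oxygen spans C5 and C6 as a one-atom bridge. The thiophene ring hangs on C1, and the methoxy or bromo group stays on C7.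

Every barrier below is an electronic energy in the gas phase; no structure is optimised anew for either level: the geometries are those of B3LYP-D3(BJ)/def2-SVP; gaps of 1.0 kcal/mol or less are left uncalled; a barrier means, for both members, the height above the separated molecules.

At M06-2X/def2-TZVP the calculation gives 21.3 kcal/mol for the methoxy member and 26.1 kcal/mol for the bromo member; the methoxy member's is the lower by 4.8 kcal/mol.

The methoxy member comes to a barrier of 19.8 kcal/mol at ωB97M-V/def2-TZVP, the bromo member to one of 25.1 kcal/mol: the methoxy member has the lower one, by 5.3 kcal/mol.

The methoxy member's barrier moves by -1.5 kcal/mol from M06-2X/def2-TZVP to ωB97M-V/def2-TZVP, the bromo member's by -1.0 kcal/mol; the gap between the two, counted as the bromo member's barrier less the methoxy member's, changes from +4.8 kcal/mol to +5.3 kcal/mol, by 0.5 kcal/mol.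

Across 527 counted pairs of 530 reactions in this class, a barrier's move has a median size of 0.5 kcal/mol, a gap's move one of 0.2 kcal/mol, and eight of ten gaps move by no more than 0.4 kcal/mol; among the 379 pairs with a called gap at M06-2X/def2-TZVP the order is the same at ωB97M-V/def2-TZVP for 361, the other way round for none and too close to call for 18; this pair is among those counted.

Turning to a further pair of the class, what the gap is at M06-2X/def2-TZVP serves as the estimate at ωB97M-V/def2-TZVP, and 0.4 kcal/mol is what eight of ten keep within; a barrier by itself moves by 0.5 kcal/mol in the median, at least twice as far as a gap (0.2 kcal/mol); what is counted is how the change of level carries through a pair, not the error of either level.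

With 0.5 kcal/mol, the move of this pair's gap lies beyond the 0.4 kcal/mol that eight of ten keep; the pair's order holds: the methoxy member has the lower barrier at M06-2X/def2-TZVP and at ωB97M-V/def2-TZVP.

How often such an estimate holds was counted on some computed cases of the class; for further cases it may hold less often.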